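What has to happen for `CO[B:8](OC)[CH2:4][C:5](c1ccccc1F)=[O:3]>>CO[B:8](OC)[O:3][C:5](c1ccccc1F)=[CH2:4]` to go from left to right, and how high is its barrier?

Start with the bonds: B8-O3 has to be made, and B8-C4 has to be broken. As drawn, from left to right, this step is a 1,3-shift of boron from carbon to oxygen in an alpha-boryl ketone.

Let us read the left-hand structure slowly, one atom at a time. B8 is a boron atom with three neighbours: two methoxy oxygens and the methylene carbon C4. C4 carries two hydrogens and links B8 to C5. C5 is the ketone carbon: it is double-bonded to O3, and it also bears an aromatic ring. That ring is a benzene ring with one fluorine atom, on the ring carbon adjacent to the one joined to C5. O3 has C5 as its one neighbour.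

The reacting atoms therefore form an open chain, B8, C4, C5, O3, with boron at one end and oxygen at the other. The new bond joins the two ends of that chain. Two further bonds along the chain change as well. C4-C5 rises to a double bond. C5-O3 drops to a single bond. The two hydrogens on C4, the two methoxy groups on B8 and the fluorinated ring stay on the atoms that carry them on the left.

What is new on the right is a carbon-carbon double bond and a boron-oxygen link: B8 now bears three oxygens, O3 joins B8 to C5, and C4 is a terminal methylene. Both structures are neutral and hold the same atoms.

Both barriers are electronic energies in the gas phase, counted from the reactant at its lowest located minimum, on geometries from B3LYP-D3(BJ)/def2-SVP. This step's barrier is 25.9 kcal/mol at B3LYP/def2-SVP and 26.3 kcal/mol at B3LYP-D3(BJ)/def2-SVP: it moves by +0.4 kcal/mol. Its class, 59 steps computed alike, has a median of +0.9 kcal/mol for that change, with eight of ten from 0.0 kcal/mol to +1.6 kcal/mol: this step lies inside that span. The barrier at B3LYP/def2-SVP with the class's median added came within 0.9 kcal/mol of the barrier at B3LYP-D3(BJ)/def2-SVP in eight of ten or more of these steps: allow for as much on a next step of the class. For this step the sum is 26.8 kcal/mol and the barrier at B3LYP-D3(BJ)/def2-SVP 26.3 kcal/mol: 0.5 kcal/mol apart, within the allowance; taken as it is, the barrier at B3LYP/def2-SVP misses that at B3LYP-D3(BJ)/def2-SVP by 0.4 kcal/mol; this step is one of the 59 steps counted.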